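A: The forecaster had the drawn structures, the bonds that change and the question, and it saw no number from the calculation. The reaction in front of it was `n1([C@@H](c2ccc(Cl)cc2)CC[N:9](C)C)ncnn1.C[CH2:3][Br:4]>>n1cnn(n1)[C@@H](c1ccc(Cl)cc1)CC[N+:9](C)([CH2:3]C)C.[Br-:4]`

B: What does the drawing itself tell us?

A: What happens here is an SN2 attack on an alkyl halide by a tertiary amine.

B: Which atoms take part?

A: N9 is the nitrogen of the substrate, and it carries two methyl groups and a chain of three carbons. The far carbon of that chain bears a tetrazole ring and a chlorophenyl group. C3 is the methylene carbon of the bromoethane, and it is bonded to Br4. N9-C3 forms and C3-Br4 breaks. On the left stand two neutral molecules; on the right stand a cation with four carbons on N9 and a bromide anion.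

B: How did the forecaster reason toward a barrier?

A: The forecaster reasoned that two neutral molecules becoming an ion pair should separate charge strongly at the saddle point. The forecaster judged that the tetrazole ring and the chlorophenyl group should lessen the donor power of N9 only slightly. The forecaster thought that the methyl group on C3 should raise the barrier a little compared with attack on a methyl halide. It expected a further free energy cost for joining two molecules into one.

B: And the two changing bonds?

A: It expected the need to develop the ion pair to stretch C3-Br4 beyond its normal length. The forecaster reasoned that N9-C3 should be fairly advanced, but that it should stay a little longer than with a small amine.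

B: Now the calculation. What stands behind its numbers?

A: The source of the energies and structures is OrbMol v2 (a neural network potential). For the energies, the measure is gas-phase free energy (298 K, 1 atm, low modes after Grimme), from the separate molecules, save where noted.

B: How high is the climb?

A: The calculation arrives at a barrier of 36.2 kcal/mol. The blind forecast of 30.0 kcal/mol for the barrier came out 6.2 kcal/mol too low. A single initial conformer underlies the barrier.

B: What is the geometry around the reacting carbon?

A: The computation finds an angle N9-C3-Br4 of 159° at the transition state.

B: How far have the two bonds changed in that picture?

A: For the bonds, GFN2-xTB gave charges and Wiberg bond orders. The computed structure has N9-C3 with a bond order of 0.31 in the transition structure and C3-Br4 with a bond order of 0.56.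

B: And the distance for the new bond?

A: The optimised structures give an N9-C3 distance of 1.52 Å at the path's end and an N9-C3 distance of 2.06 Å in the transition structure. The forecast of 2.03 Å for N9-C3 ended up 0.03 Å too short.

B: And the breaking bond?

A: Here the computed geometries have a C3-Br4 length of 1.96 Å at the reactant end of the path and a C3-Br4 distance of 2.52 Å at the saddle point. The forecast of 2.50 Å for C3-Br4 was 0.02 Å too short. The potential was fitted to ωB97M-V/def2-TZVPD.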